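`[CH2:8]=[S+:3][O-:4].FC(F)(F)[C:7]#[CH:5]>>FC(F)(F)[C:7]1=[CH:5][CH2:8][S:3][O:4]1`

`[CH2:8]=[S+:3][O-:4].O=[N+]([O-])c1ccc([C:7]#[CH:5])cc1>>O=[N+]([O-])c1ccc([C:7]2=[CH:5][CH2:8][S:3][O:4]2)cc1`

Each of the two reactions drawn here, read from left to right, is a 1,3-dipolar cycloaddition of a sulfine (a thiocarbonyl oxide) to an alkyne.

The sulfine is the same in the trifluoromethyl member and the 4-nitrophenyl member: a plain methylene carbon, C8, doubly bonded to sulfur S3, with S3 carrying a positive formal charge and its neighbour O4 a negative one. In each member the partner is a terminal alkyne with the triple bond C5-C7. C5 carries a hydrogen, and C7 carries the group. Two new bonds form, in both members alike: C8-C5 and O4-C7. The methylene end of the sulfine lands on the hydrogen-bearing alkyne carbon, and the oxygen end lands on the substituted one. C8-S3 drops to a single bond. C5-C7, a triple bond in the alkyne, is a double bond in the product. The one group that changes sits directly on C7, an atom that gains a bond. In the trifluoromethyl member, C7 carries a carbon with three fluorines. In the 4-nitrophenyl member, C7 carries a benzene ring, with the nitro group across the ring from that point of attachment. Each product is a neutral five-membered ring running O4, S3, C8, C5, C7, with the group on C7.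

Gaps of 1.0 kcal/mol or less are left uncalled; every barrier below is an electronic energy in the gas phase; both levels use one set of geometries, optimised at B3LYP-D3(BJ)/def2-SVP; both members' barriers are counted from the separated molecules. At B3LYP-D3(BJ)/def2-SVP, the trifluoromethyl member has a barrier of 10.3 kcal/mol and the 4-nitrophenyl member one of 9.0 kcal/mol, a gap of 1.3 kcal/mol with the 4-nitrophenyl member as the lower. At ωB97M-V/def2-TZVP the calculation gives 19.9 kcal/mol for the trifluoromethyl member and 20.1 kcal/mol for the 4-nitrophenyl member; the gap, 0.2 kcal/mol, is too close to call. Going from B3LYP-D3(BJ)/def2-SVP to ωB97M-V/def2-TZVP, the barrier of the trifluoromethyl member moves by +9.6 kcal/mol, that of the 4-nitrophenyl member by +11.1 kcal/mol; the gap between the two, counted as the 4-nitrophenyl member's barrier less the trifluoromethyl member's, changes from -1.3 kcal/mol to +0.2 kcal/mol, by 1.5 kcal/mol. Taking the counted pairs of the class together, 562 pairs of 457 reactions, a single barrier moves by a median of 10.3 kcal/mol, the gap of a pair by a median of 0.5 kcal/mol, signs left aside; eight of ten gaps stay within 1.1 kcal/mol; where the gap is called at B3LYP-D3(BJ)/def2-SVP, in 276 pairs, the order holds at ωB97M-V/def2-TZVP in 214, turns in none and is too close to call in 62; the count takes in this pair too. If a further pair of this class is in question, the gap at B3LYP-D3(BJ)/def2-SVP stands for the gap at ωB97M-V/def2-TZVP, give or take 1.1 kcal/mol in eight cases of ten; against a gap's 0.5 kcal/mol, a barrier's own median move is 10.3 kcal/mol: twice as much or more; these numbers leave aside how near either level comes to the truth. This pair's own move of the gap, 1.5 kcal/mol, lies beyond the 1.1 kcal/mol that covers eight cases of ten; and the order that is called at B3LYP-D3(BJ)/def2-SVP cannot be called at ωB97M-V/def2-TZVP.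

How often such an estimate holds was counted on some computed cases of the class; for further cases it may hold less often.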